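The forecaster could see the two drawn structures, the list of bonds that change, and the method that was to be used. It could see no energy, no length and no bond order. Everything that follows in its reasoning had to come from the drawing alone.

What do the structures show? The reactant is `[H]/[N:3]=[C:2](/C)[C:4](C)(N)[CH:7]=O` and the product is `C/[C:2]([NH:3][CH:7]=O)=[C:4](/C)N`. The formyl carbon C7 is bonded to the quaternary carbon C4 at the start and to the nitrogen N3 at the end. N3-C7 forms and C4-C7 breaks. C2 lies between N3 and C4, and so the reacting atoms N3, C2, C4 and C7 close a ring of four atoms at the transition state. N3-C2 drops to a single bond, and C2-C4 rises to a double bond.

How high would the barrier be? The forecaster reasoned that a shift of a carbonyl carbon through a ring of four atoms should be costly in itself. It thought that the lone pair on N3 would attack C7 as a nucleophile, and that the amino group on C4 should steady the carbon that C7 leaves. The forecaster concluded that these two helpers should bring the cost down from what an unassisted shift would ask.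

What would the saddle point look like? The forecaster expected two partial bonds of comparable length, and it expected the breaking bond to be the somewhat longer of the two. The forecaster judged that the transition state would be central.

Now the geometry. In the optimised saddle point the new bond appears as N3-C7 measuring 2.09 Å at the transition state, against N3-C7 measuring 1.37 Å at the product end of the path. On this distance, the blind forecast of 1.90 Å for N3-C7 at the transition state was 0.19 Å too short.

The other partial bond starts as C4-C7 measuring 1.54 Å at the reactant end of the path, and the saddle point has C4-C7 measuring 2.25 Å at the transition state. The forecast of 2.05 Å for C4-C7 was 0.20 Å too short.

How does the molecule move over the top? The saddle point has a single imaginary frequency of 228i cm-1. Within that motion, of the stretching of the two forming and breaking bonds in the imaginary mode, N3-C7 makes up 81%.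

How far have the bonds come? A convention is needed here: bond orders are Wiberg bond orders in the IAO basis and charges are IAO charges, at B3LYP-D3(BJ)/def2-SVP. By that count, N3-C7 stands at 25% of its change in bond order at the transition state, while C4-C7 stands at 80% of its change in bond order. The two bonds that only change their order stand as C2-C4 with a bond order of 1.13 and N3-C2 with a bond order of 1.16. For the pair that forms and breaks, the two forming and breaking bonds have made 53% of their change in bond order on average. As to where the saddle point lies on the path, the blind forecast that the transition state would be central holds: the saddle point is central.

Do the charges move along the way? The nitrogen goes from N3 with a charge of -0.43 e at the reactant end of the path to N3 with a charge of -0.56 e at the transition state. The migrating carbon is C7 with a charge of 0.25 e at the reactant end of the path and then C7 with a charge of 0.23 e at the transition state.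

The energies remain, and they need their convention too: what follows is electronic energy at ωB97M-V/def2-TZVP on geometries from B3LYP-D3(BJ)/def2-SVP in the gas phase wherever nothing else is named, with each barrier counted from the minimum at the reactant end of the path. The two ends of the path are separated by a reaction energy in electronic energy between the minima at the two ends of the path at ωB97M-V/def2-TZVP//B3LYP-D3(BJ)/def2-SVP in the gas phase that comes to -12.4 kcal/mol. Three methods were applied to the climb on the same structures: keeping the structures of the saddle point and of the minima on both sides as B3LYP-D3(BJ)/def2-SVP gave them, the barrier in electronic energy above the minimum at the reactant end of the path in the gas phase is 48.8 kcal/mol at B3LYP-D3(BJ)/def2-SVP, 52.8 kcal/mol at M06-2X/def2-TZVP and 54.5 kcal/mol at ωB97M-V/def2-TZVP. Regarding the height of this climb, the blind forecast of 37.0 kcal/mol for the barrier in electronic energy above the minimum at the reactant end of the path at ωB97M-V/def2-TZVP//B3LYP-D3(BJ)/def2-SVP in the gas phase was 17.5 kcal/mol too low.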